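What sits on the reacting atoms? The azomethine ylide `C/[N+:5]([CH2-:7])=[CH:6]\C` has a nitrogen, N5, that carries a methyl group and stands between two carbons. One of these, C7, is a bare methylene end with a formal negative charge. The other, C6, is joined to N5 by a double bond and carries a methyl group and one hydrogen. The alkyne `C1CC1[C:9]#[CH:3]` also has two different ends: C3 carries only a hydrogen, and C9 carries the cyclopropyl group.

Which end can meet which? Each ylide carbon must bond to one alkyne carbon, and that allows two pairings. In the substituted carbon at substituted carbon path, drawn as `C/[N+:5]([CH2-:7])=[CH:6]\C.C1CC1[C:9]#[CH:3]>>C[N:5]1[CH2:7][CH:3]=[C:9](C2CC2)[C@@H:6]1C`, C6-C9 and C7-C3 form, and the product is `C[C@H]1C(C2CC2)=CCN1C`. In the substituted carbon at unsubstituted carbon path, drawn as `C/[N+:5]([CH2-:7])=[CH:6]\C.C1CC1[C:9]#[CH:3]>>C[N:5]1[CH2:7][C:9](C2CC2)=[CH:3][C@@H:6]1C`, C6-C3 and C7-C9 form, and the product is `C[C@H:6]1[CH:3]=[C:9](C2CC2)[CH2:7][N:5]1C`. Either way, a ring of five atoms closes around N5. C6-N5 drops to a single bond, and the triple bond between the alkyne carbons becomes a double bond. The two rings differ in the neighbour of the carbon that bears the cyclopropyl group: that neighbour is C6 in the first product and C7 in the second.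

What might be read from these structures alone? The forecaster reasoned that the methyl group on C6 and the cyclopropyl group on C9 would be forced toward each other in the path that joins C6 to C9. It reasoned that the other path would spread the two groups over both forming bonds. The forecaster thought that the methyl group would enlarge the filled-orbital coefficient at C6 (probably a mistake, as such a donor usually favours the far end, C7) and that the cyclopropyl group would shift the empty-orbital weight toward C3. From these premises, the forecaster reasoned that the strongest orbital pairing would join C6 with C3. The forecaster expected that the substituted carbon at unsubstituted carbon path would have the lower barrier.

Energies are given in electronic energy at ωB97M-V/def2-TZVP//B3LYP-D3(BJ)/def2-SVP in the gas phase, unless something else is named, and a barrier is counted from the separated molecules. On the two barriers, the blind forecast that the substituted carbon at unsubstituted carbon path would have the lower barrier does not hold: the barrier in electronic energy above the separated molecules at ωB97M-V/def2-TZVP//B3LYP-D3(BJ)/def2-SVP in the gas phase on the substituted carbon at substituted carbon path, -1.0 kcal/mol, and that on the substituted carbon at unsubstituted carbon path, -0.7 kcal/mol, are about the same.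

How wide is the gap between the two saddle points? The barrier in electronic energy above the separated molecules at ωB97M-V/def2-TZVP//B3LYP-D3(BJ)/def2-SVP in the gas phase of the substituted carbon at unsubstituted carbon path and that of the substituted carbon at substituted carbon path lie 0.3 kcal/mol apart, which counts as about the same. The substituted carbon at substituted carbon path and the substituted carbon at unsubstituted carbon path lie too close to name a winner.

What do the two transition states look like from the inside? In each of them the reacting atoms form a ring of five atoms. The bond orders are of Wiberg's kind, in the IAO basis and the charges are IAO charges, at B3LYP-D3(BJ)/def2-SVP. The transition state is early in both paths. Within the two forming bonds of each path, C7-C3 and C6-C9 are about equally far along at the transition state of the substituted carbon at substituted carbon path, and C6-C3 and C7-C9 are about equally far along at the transition state of the substituted carbon at unsubstituted carbon path. Setting the two saddle points side by side, the two paths are about the same in the mean share of their change in bond order that the two forming bonds have made, the charge on C6, the charge on C7 and the synchronicity, all at the transition state.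

What do the two alkyne carbons carry at these saddle points? The calculation places C9 with a charge of -0.07 e at the transition state of the substituted carbon at substituted carbon path, next to C3 with a charge of -0.26 e. Across the fork, the same two atoms appear as C3 with a charge of -0.28 e at the transition state of the substituted carbon at unsubstituted carbon path, next to C9 with a charge of -0.06 e.

What about the finished rings? Both hold the methyl group on C6 and the methyl group on N5, and both hold a double bond between the former alkyne carbons. For the two closures from start to finish, the reaction energy in electronic energy between the separate, relaxed molecules of the two sides at ωB97M-V/def2-TZVP//B3LYP-D3(BJ)/def2-SVP in the gas phase on the substituted carbon at substituted carbon path, -91.4 kcal/mol, and that on the substituted carbon at unsubstituted carbon path, -91.3 kcal/mol, are about the same.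

One further pair of barriers remains to be set down. The barrier in electronic energy above the separated molecules at B3LYP-D3(BJ)/def2-SVP in the gas phase on the substituted carbon at substituted carbon path, -3.0 kcal/mol, and that on the substituted carbon at unsubstituted carbon path, -2.6 kcal/mol, are about the same.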